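I read the drawing before anything else: `C/[CH:7]=[CH:4]/[CH:2]=[CH:3]/Cl.c1coc([CH:5]=[O:1])n1>>C[C@H:7]1[CH:4]=[CH:2][C@@H:3](Cl)[O:1][C@@H:5]1c1ncco1`. C7 carries a methyl group. C3 carries a chlorine. C5 is an aldehyde carbon with an oxazole ring on it, and O1 is its oxygen. C4 and C2 stand between C7 and C3.

As drawn, from left to right, this step is a hetero-Diels-Alder reaction of a diene with a heterodienophile.

I commit to the bookkeeping. C7-C5 forms. C3-O1 forms. C4-C2 rises to a double bond. C7-C4 drops to a single bond. C2-C3 drops to a single bond. C5-O1 drops to a single bond. The product ring has six atoms: C7, C4, C2, C3, O1 and C5.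

How high should the climb be? The forecaster judged the electronic match only moderate. It reasoned that an aldehyde is a much weaker partner than an activated alkene. It thought the diene was not strongly donating. It assumed a further cost for reaching the cisoid shape.

What should the step release? The forecaster reasoned that two new sigma bonds in place of two pi bonds should release energy. It expected less gain than in an all-carbon case because the carbonyl pi bond is strong. It thought the chlorine beside the ring oxygen should add a little stabilization.

Now I need a convention. The setting, unless another is named: electronic energy, ωB97M-V/def2-TZVP//B3LYP-D3(BJ)/def2-SVP, the gas phase, with a barrier measured from the separated molecules. The path computed for this step runs through the exo saddle point, though the endo one is lower in energy. The calculation finds a barrier that comes to 22.9 kcal/mol above the separated molecules, in electronic energy at ωB97M-V/def2-TZVP//B3LYP-D3(BJ)/def2-SVP in the gas phase. The blind forecast of 27.0 kcal/mol for the barrier in electronic energy above the separated molecules at ωB97M-V/def2-TZVP//B3LYP-D3(BJ)/def2-SVP in the gas phase came out 4.1 kcal/mol too high.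

I move off the bare electronic energy, one kind at a time. The next stop is a barrier that comes to 24.8 kcal/mol above the separated molecules, in electronic energy with zero-point energy at ωB97M-V/def2-TZVP//B3LYP-D3(BJ)/def2-SVP in the gas phase. Then I write down a barrier that comes to 23.8 kcal/mol above the separated molecules, in enthalpy at ωB97M-V/def2-TZVP//B3LYP-D3(BJ)/def2-SVP in the gas phase.

The free energy of activation is the gap in free energy between the saddle point and the starting molecules, at a chosen temperature and standard state. Here I get a barrier that comes to 38.5 kcal/mol above the separated molecules, in free energy (harmonic, 1 atm) at ωB97M-V/def2-TZVP//B3LYP-D3(BJ)/def2-SVP in the gas phase. Treating the low modes differently yields a barrier that comes to 39.1 kcal/mol above the separated molecules, in free energy (low modes after Grimme, 1 atm) at ωB97M-V/def2-TZVP//B3LYP-D3(BJ)/def2-SVP in the gas phase. Changing the standard state gives a barrier that comes to 36.6 kcal/mol above the separated molecules, in free energy (harmonic, 1 M) at ωB97M-V/def2-TZVP//B3LYP-D3(BJ)/def2-SVP in the gas phase. With both changes I arrive at a barrier that comes to 37.2 kcal/mol above the separated molecules, in free energy (low modes after Grimme, 1 M) at ωB97M-V/def2-TZVP//B3LYP-D3(BJ)/def2-SVP in the gas phase.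

Now I keep the geometries and change the level. On the geometries optimised at B3LYP-D3(BJ)/def2-SVP, the saddle point's and those of the minima on both sides, the barrier in electronic energy above the separated molecules in the gas phase comes to 18.1 kcal/mol at B3LYP-D3(BJ)/def2-SVP, 21.2 kcal/mol at M06-2X/6-311+G(d,p), 19.8 kcal/mol at M06-2X/6-31G(d), 25.6 kcal/mol at ωB97X-D/def2-TZVP and 22.9 kcal/mol at ωB97M-V/def2-TZVP. I take the shifts one at a time. Set against B3LYP-D3(BJ)/def2-SVP, M06-2X/6-31G(d)//B3LYP-D3(BJ)/def2-SVP raises the barrier, counted from the separated molecules, by 1.7 kcal/mol; both barriers are in electronic energy in the gas phase. Then, set against B3LYP-D3(BJ)/def2-SVP, M06-2X/6-311+G(d,p)//B3LYP-D3(BJ)/def2-SVP raises the barrier, counted from the separated molecules, by 3.1 kcal/mol; both barriers are in electronic energy in the gas phase. Last, set against B3LYP-D3(BJ)/def2-SVP, ωB97X-D/def2-TZVP//B3LYP-D3(BJ)/def2-SVP raises the barrier, counted from the separated molecules, by 7.5 kcal/mol; both barriers are in electronic energy in the gas phase.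

Where does the step lead? I note a reaction energy that comes to -24.3 kcal/mol between the minima at the two ends of the path, in electronic energy at B3LYP-D3(BJ)/def2-SVP in the gas phase. I also note a reaction energy that comes to -29.3 kcal/mol between the minima at the two ends of the path, in electronic energy at ωB97M-V/def2-TZVP//B3LYP-D3(BJ)/def2-SVP in the gas phase. The calculation has a reaction energy that comes to -31.8 kcal/mol between the separate, relaxed molecules of the two sides, in electronic energy at ωB97M-V/def2-TZVP//B3LYP-D3(BJ)/def2-SVP in the gas phase. The blind forecast of -17.0 kcal/mol for the reaction energy in electronic energy between the separate, relaxed molecules of the two sides at ωB97M-V/def2-TZVP//B3LYP-D3(BJ)/def2-SVP in the gas phase came out 14.8 kcal/mol too high.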